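Let us put the two structures up and begin where the forecaster began. The forecaster thought of this step as several events bundled into one transition state. On the left we have `CC(C)(CO)C(=O)O`, on the right `CC(O)(O)C1(C)CO1`, and with labels the whole change is `C[C:4](C[OH:6])([C:9](O)=[O:2])[CH3:1]>>C[C:4]1([C:9](O)([OH:2])[CH3:1])C[O:6]1`. Reading the drawing: C4 is the quaternary carbon, it carries the methyl carbon C1, the carboxyl carbon C9 and the methylene group that bears O6. The bond C4-C1 breaks and C9-C1 forms, so the methyl group moves from one carbon to its neighbour. The bond C4-O6 forms, which gives the three-membered ring of the product. The bond O6-H6 breaks and O2-H6 forms, so the hydroxyl hydrogen ends up on what was the carbonyl oxygen.

The forecaster reasoned that nothing in this neutral molecule is pushed by charge, and it reasoned that neither a strong nucleophile nor a good leaving group is at hand. To the forecaster the methyl group was a poor migrating group, one that should find nothing to support it while it bridges. The barrier was therefore expected to be very high. The forecaster argued that the product side gives nothing back, so the step should cost energy overall. From that the forecaster inferred that the saddle point would lie late on the path. At that point the migrating methyl should be roughly bridging, with C4-C1 expected to be stretched beyond a normal single bond. The forecaster pictured C4-O6 as still long, and it thought that the two atoms would already be interacting.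

Now we turn to the geometry of the saddle point. The reacting atoms form a ring of six atoms there, and the optimised structure has a single imaginary frequency of 509i cm-1. We start with the bond that lets the methyl group go. In the calculation we find a C4-C1 distance of 1.54 Å at the reactant end of the path, and then a C4-C1 distance of 2.27 Å at the transition state. The forecast of 2.10 Å for C4-C1 is 0.17 Å shorter than the calculated value. Next we look at the oxygen that closes the small ring. The computed structure shows a C4-O6 distance of 2.10 Å, against a C4-O6 distance of 1.44 Å at the product end of the path. On this ring-closing contact, the blind forecast of 1.95 Å for C4-O6 at the transition state is 0.15 Å shorter than the calculated value and counts as a hit.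

Distances alone leave open how far each bond has come, and for that we need one definition on the board: by bond order is meant the Wiberg bond order in the IAO basis, by charge the IAO charge, at B3LYP-D3(BJ)/def2-SVP. For the methyl shift, C4-C1 stands at 82% of its change in bond order at the transition state, and C9-C1 stands at 76% of its change in bond order. For the ring closure, C4-O6 stands at 26% of its change in bond order. For the hydrogen, O6-H6 stands at 25% of its change in bond order, and O2-H6 stands at 25% of its change in bond order. Over all five, the several forming and breaking bonds have made 47% of their change in bond order on average. Where the saddle point lies: the blind forecast that the transition state would be late does not hold: the saddle point is central.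

What remains is the height of the climb, and we fix the convention before we write any energy: what follows is electronic energy at M06-2X/def2-TZVP on geometries from B3LYP-D3(BJ)/def2-SVP in the gas phase wherever nothing else is named, with each barrier counted from the minimum at the reactant end of the path. The two ends of the path are separated by a reaction energy of 29.9 kcal/mol in electronic energy between the minima at the two ends of the path at M06-2X/def2-TZVP//B3LYP-D3(BJ)/def2-SVP in the gas phase. Two other levels come before the one we want. One of them yields a barrier of 83.8 kcal/mol in electronic energy above the minimum at the reactant end of the path at B3LYP-D3(BJ)/def2-SVP in the gas phase. A second yields a barrier of 83.8 kcal/mol in electronic energy above the minimum at the reactant end of the path at ωB97M-V/def2-TZVP//B3LYP-D3(BJ)/def2-SVP in the gas phase. For the level of our convention the calculation gives a barrier of 85.3 kcal/mol in electronic energy above the minimum at the reactant end of the path at M06-2X/def2-TZVP//B3LYP-D3(BJ)/def2-SVP in the gas phase. The blind forecast of 78.0 kcal/mol for the barrier in electronic energy above the minimum at the reactant end of the path at M06-2X/def2-TZVP//B3LYP-D3(BJ)/def2-SVP in the gas phase lies 7.3 kcal/mol under the calculated value.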